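`N#C[C:1]1=[CH:6][CH:8]=[CH:9]CC1.C[C:5]#[C:7]C=O`

The ring in which the bonds change holds six atoms at the saddle point: C1, C6, C8, C9, C7 and C5. The reaction that brings them together is `N#C[C:1]1=[CH:6][CH:8]=[CH:9]CC1.C[C:5]#[C:7]C=O>>C[C:5]1=[C:7](C=O)[C@H:9]2CC[C@:1]1(C#N)[CH:6]=[CH:8]2`. C1 carries the cyano group. C5 and C7 are the two carbons of the alkyne, C5 with a methyl group and C7 with a formyl group.

Which bonds differ between the two sides? C1-C5 forms, and C9-C7 forms: two new bonds join the molecules. C1-C6 drops to a single bond, and C8-C9 drops to a single bond. C6-C8 rises to a double bond. C5-C7, a triple bond in the reactant, is drawn double in the product. The step drawn here, read from left to right, is a Diels-Alder reaction with an alkyne as the dienophile. Turning an acyl group about its bond to the alkyne carbon can give more than one saddle point, and only one of them is given here, so its barrier is not shown to be the lowest; a check of eight reactions of amide, aldehyde, trifluoromethyl ketone and diester alkynes (b3lyp-d3bj with def2-svp, up to five starts each) found two to four, the two lowest about the same in height on six, close on two.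

How high is the saddle point at the level where it was located? The saddle point and the minima on both sides were optimised at B3LYP-D3(BJ)/def2-SVP, and each further level in this account is a single point on those structures. The level is B3LYP-D3(BJ)/def2-SVP in the gas phase, the energies are given in electronic energy and a barrier is counted from the separated molecules, unless something else is named. The calculation assigns the saddle point a 13.5 kcal/mol barrier at B3LYP-D3(BJ)/def2-SVP in the gas phase, in electronic energy, above the separated molecules. For the step as a whole there is a reaction energy of -50.2 kcal/mol at B3LYP-D3(BJ)/def2-SVP in the gas phase, in electronic energy, between the separate, relaxed molecules of the two sides.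

What does PBE0-D3(BJ)/def2-TZVP give for the same two quantities? The saddle point now carries a 15.5 kcal/mol barrier at PBE0-D3(BJ)/def2-TZVP//B3LYP-D3(BJ)/def2-SVP in the gas phase, in electronic energy, above the separated molecules. The step as a whole comes with a reaction energy of -54.4 kcal/mol at PBE0-D3(BJ)/def2-TZVP//B3LYP-D3(BJ)/def2-SVP in the gas phase, in electronic energy, between the separate, relaxed molecules of the two sides. With B3LYP-D3(BJ)/def2-SVP as the reference, PBE0-D3(BJ)/def2-TZVP//B3LYP-D3(BJ)/def2-SVP gives a barrier, counted from the separated molecules, that is 2.0 kcal/mol higher, in electronic energy in the gas phase.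

Three levels remain, which differ from one another in basis set alone. What does the first of them give? It assigns the saddle point an 18.7 kcal/mol barrier at ωB97X-D/def2-SVP//B3LYP-D3(BJ)/def2-SVP in the gas phase, in electronic energy, above the separated molecules. The step as a whole comes with a reaction energy of -56.1 kcal/mol at ωB97X-D/def2-SVP//B3LYP-D3(BJ)/def2-SVP in the gas phase, in electronic energy, between the separate, relaxed molecules of the two sides. With B3LYP-D3(BJ)/def2-SVP as the reference, ωB97X-D/def2-SVP//B3LYP-D3(BJ)/def2-SVP gives a barrier, counted from the separated molecules, that is 5.2 kcal/mol higher, in electronic energy in the gas phase.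

And the second of the three? Here the saddle point carries a 21.0 kcal/mol barrier at ωB97X-D/6-311+G(d,p)//B3LYP-D3(BJ)/def2-SVP in the gas phase, in electronic energy, above the separated molecules. For the step as a whole there is a reaction energy of -51.0 kcal/mol at ωB97X-D/6-311+G(d,p)//B3LYP-D3(BJ)/def2-SVP in the gas phase, in electronic energy, between the separate, relaxed molecules of the two sides. With B3LYP-D3(BJ)/def2-SVP as the reference, ωB97X-D/6-311+G(d,p)//B3LYP-D3(BJ)/def2-SVP gives a barrier, counted from the separated molecules, that is 7.5 kcal/mol higher, in electronic energy in the gas phase.

What is left is the third basis set. The saddle point carries a 22.6 kcal/mol barrier at ωB97X-D/def2-TZVP//B3LYP-D3(BJ)/def2-SVP in the gas phase, in electronic energy, above the separated molecules. The step as a whole comes with a reaction energy of -49.1 kcal/mol at ωB97X-D/def2-TZVP//B3LYP-D3(BJ)/def2-SVP in the gas phase, in electronic energy, between the separate, relaxed molecules of the two sides. With B3LYP-D3(BJ)/def2-SVP as the reference, ωB97X-D/def2-TZVP//B3LYP-D3(BJ)/def2-SVP gives a barrier, counted from the separated molecules, that is 9.1 kcal/mol higher, in electronic energy in the gas phase.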